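`CC(=O)[N-:9]/[N+:4](C)=[N:6]/C.C[Se][CH:8]=[CH2:7]`

Which bonds have to be made and broken between N6, N4, N9, C7 and C8 in `CC(=O)[N-:9]/[N+:4](C)=[N:6]/C.C[Se][CH:8]=[CH2:7]>>C[Se][C@H:8]1[N:6](C)[N:4](C)[N:9](C(C)=O)[CH2:7]1`, and what does each of these atoms carry? The step drawn here, read from left to right, is a 1,3-dipolar cycloaddition of an azimine to an alkene.

N6-C8 and N9-C7 are the two bonds to be made. N6-N4 drops to a single bond and C8-C7 drops to a single bond, so these two links stay in place as single bonds.

The azimine, `C/[N:6]=[N+:4](\C)[N-:9]C(C)=O`, is an open chain of three nitrogen atoms, N9, N4 and N6. N9 is a terminal nitrogen with the formal negative charge, and it bears an acetyl group through the carbonyl carbon. N4, the central nitrogen, holds the formal positive charge and a methyl group, and a double bond joins it to N6. N6 is the other terminal nitrogen and bears a methyl group. The molecule is neutral overall.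

The alkene, `[CH2:7]=[CH:8][Se]C`, is methyl vinyl selenide. Its double bond runs between C8 and C7. C8 bears one hydrogen and a selenium atom, which carries a methyl group; C7 is a methylene end. The two termini of the nitrogen chain thus meet the two alkene carbons: N6 meets the selenium-bearing C8, and N9 meets the methylene C7. The transition state of this step has the endo shape.

The product, `C[Se][C@@H:8]1[CH2:7][N:9](C(C)=O)[N:4](C)[N:6]1C`, holds a new five-membered ring of N6, N4, N9, C7 and C8, free of formal charges. C8 is now a stereocentre with its methylselanyl group and hydrogen, and C7 is a ring methylene.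

Geometries from B3LYP-D3(BJ)/def2-SVP; on them electronic energies in the gas phase, barriers from the separated molecules. At B3LYP-D3(BJ)/def2-SVP this step's barrier is 6.5 kcal/mol, at ωB97M-V/def2-TZVP 14.2 kcal/mol: a move by +7.7 kcal/mol. Over 154 steps of the class, computed alike, that change has a median of +7.6 kcal/mol; its middle eight tenths run from +5.4 kcal/mol to +9.5 kcal/mol: this step lies inside that span. In eight of ten or more of these steps the class's median, added to the barrier at B3LYP-D3(BJ)/def2-SVP, gave the barrier at ωB97M-V/def2-TZVP to within 2.2 kcal/mol: on a next step of the class computed alike allow for that much. Held against this step: the sum, 14.1 kcal/mol, lies 0.1 kcal/mol from the barrier at ωB97M-V/def2-TZVP, 14.2 kcal/mol: inside the allowance.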